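Which bonds have to break, and which change, in `C[C:5]1=[C:3](C(F)(F)F)[C@H:9]2CC[C@@H:6]1[C:8]2=[O:2]>>C[C:5]1=[CH:6]CC[CH:9]=[C:3]1C(F)(F)F.[C-:8]#[O+:2]`? C9-C8 and C6-C8 break, and both belong to C8, the carbonyl carbon that bridges C9 and C6 of the six-membered ring. C9-C3 rises to a double bond, C5-C6 rises to a double bond, and C3-C5 drops to a single bond. C8-O2, a double bond in the ketone, is a triple bond in the carbon monoxide. The trifluoromethyl group stays on C3 and the methyl group on C5.

The step drawn here, read from left to right, is a cheletropic loss of carbon monoxide from a cyclic ketone to a diene.

How high is the saddle point between these structures, what is the reaction energy, and how far do both numbers differ from level to level? The level is B3LYP-D3(BJ)/def2-SVP in the gas phase and the energies are given in electronic energy, unless something else is named; a barrier is counted from the reactant at its lowest located minimum. The saddle point and the minima on both sides were optimised at B3LYP-D3(BJ)/def2-SVP, and each other level in this account is a single point on those geometries. For the geometry's own level, the calculation finds a barrier of 35.4 kcal/mol in electronic energy above the reactant at its lowest located minimum at B3LYP-D3(BJ)/def2-SVP in the gas phase. Beside it stands a reaction energy in electronic energy between the separate, relaxed molecules of the two sides at B3LYP-D3(BJ)/def2-SVP in the gas phase that comes to 11.4 kcal/mol.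

Three further levels come next, one basis set after another. What does the first of them give for the same structures? Its single points yield a barrier of 36.3 kcal/mol in electronic energy above the reactant at its lowest located minimum at M06-2X/6-31G(d)//B3LYP-D3(BJ)/def2-SVP in the gas phase. Beside it stands a reaction energy in electronic energy between the separate, relaxed molecules of the two sides at M06-2X/6-31G(d)//B3LYP-D3(BJ)/def2-SVP in the gas phase that comes to 9.4 kcal/mol. Set against B3LYP-D3(BJ)/def2-SVP, M06-2X/6-31G(d)//B3LYP-D3(BJ)/def2-SVP moves the barrier, counted from the reactant at its lowest located minimum, by 1.0 kcal/mol, which counts as about the same, both in electronic energy in the gas phase.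

What of the second basis set in this series? Here the calculation has a barrier of 35.6 kcal/mol in electronic energy above the reactant at its lowest located minimum at M06-2X/6-311+G(d,p)//B3LYP-D3(BJ)/def2-SVP in the gas phase. The two sides are set apart by a reaction energy in electronic energy between the separate, relaxed molecules of the two sides at M06-2X/6-311+G(d,p)//B3LYP-D3(BJ)/def2-SVP in the gas phase that comes to 6.3 kcal/mol. Set against B3LYP-D3(BJ)/def2-SVP, M06-2X/6-311+G(d,p)//B3LYP-D3(BJ)/def2-SVP moves the barrier, counted from the reactant at its lowest located minimum, by 0.2 kcal/mol, which counts as about the same, both in electronic energy in the gas phase.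

And the third? Its single points yield a barrier of 35.5 kcal/mol in electronic energy above the reactant at its lowest located minimum at M06-2X/def2-TZVP//B3LYP-D3(BJ)/def2-SVP in the gas phase. For the two sides there is a reaction energy in electronic energy between the separate, relaxed molecules of the two sides at M06-2X/def2-TZVP//B3LYP-D3(BJ)/def2-SVP in the gas phase that comes to 5.2 kcal/mol. Set against B3LYP-D3(BJ)/def2-SVP, M06-2X/def2-TZVP//B3LYP-D3(BJ)/def2-SVP moves the barrier, counted from the reactant at its lowest located minimum, by 0.2 kcal/mol, which counts as about the same, both in electronic energy in the gas phase.

Two levels with other names remain. What does PBE0-D3(BJ)/def2-SVP give on these geometries? The saddle point comes out with a barrier of 42.2 kcal/mol in electronic energy above the reactant at its lowest located minimum at PBE0-D3(BJ)/def2-SVP//B3LYP-D3(BJ)/def2-SVP in the gas phase. The two sides are set apart by a reaction energy in electronic energy between the separate, relaxed molecules of the two sides at PBE0-D3(BJ)/def2-SVP//B3LYP-D3(BJ)/def2-SVP in the gas phase that comes to 22.3 kcal/mol. Set against B3LYP-D3(BJ)/def2-SVP, PBE0-D3(BJ)/def2-SVP//B3LYP-D3(BJ)/def2-SVP raises the barrier, counted from the reactant at its lowest located minimum, by 6.8 kcal/mol, both in electronic energy in the gas phase.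

What, finally, does ωB97M-V/def2-TZVP give? Its single points yield a barrier of 38.4 kcal/mol in electronic energy above the reactant at its lowest located minimum at ωB97M-V/def2-TZVP//B3LYP-D3(BJ)/def2-SVP in the gas phase. For the two sides there is a reaction energy in electronic energy between the separate, relaxed molecules of the two sides at ωB97M-V/def2-TZVP//B3LYP-D3(BJ)/def2-SVP in the gas phase that comes to 7.9 kcal/mol. Set against B3LYP-D3(BJ)/def2-SVP, ωB97M-V/def2-TZVP//B3LYP-D3(BJ)/def2-SVP raises the barrier, counted from the reactant at its lowest located minimum, by 3.0 kcal/mol, both in electronic energy in the gas phase.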